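Look at the ring of six atoms in which the bonds change, taking the bromo member as drawn: `Br[C:5]([CH:7]=[CH2:3])=[CH2:4].C[C:1](C=O)=[CH2:6]>>C[C@:1]1(C=O)[CH2:3][CH:7]=[C:5](Br)[CH2:4][CH2:6]1`. Walk round it and you pass C1, C6, C4, C5, C7 and C3. Two bonds form, C3-C1 and C4-C6, and C7-C5 rises to a double bond, while C1-C6, C3-C7 and C4-C5 drop to single bonds.

What has been changed? One group, on C5: the bromo member starts from `[CH2:3]=[CH:7][C:5](=[CH2:4])Br` and the methoxy member from `[CH2:3]=[CH:7][C:5](=[CH2:4])OC`, each meeting the same partner `[CH2:6]=[C:1](C)C=O`. C5 forms neither new bond, and you find it joined to C4, one end of C4-C6. That leaves you three questions. How high is the barrier in each member? Which new bond has come further? Where does charge gather on the ring atoms?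

For the energies, here the level is ωB97M-V/def2-TZVP//B3LYP-D3(BJ)/def2-SVP in the gas phase, energies are told in electronic energy and a barrier is measured from the separated molecules, save where something else is named. What does the swap do to the barrier? In the calculation, going from the methoxy member to the bromo member raises the barrier in electronic energy above the separated molecules at ωB97M-V/def2-TZVP//B3LYP-D3(BJ)/def2-SVP in the gas phase by 1.6 kcal/mol, from 18.1 kcal/mol to 19.7 kcal/mol.

Now put the two transition states side by side, and judge them for yourself. One word on terms: by bond order is meant the Wiberg bond order in the IAO basis, by charge the IAO charge, at B3LYP-D3(BJ)/def2-SVP. The group stands on C5, and C4 is its neighbour. The bond to ask about next is C4-C6. Has it moved out in front of C3-C1? At the transition state of the methoxy member, C3-C1 is less advanced than C4-C6, and C4-C6 is further along than C3-C1 at the transition state of the bromo member. How evenly do the two bonds change? The synchronicity at the transition state of the methoxy member, 0.41, is smaller than that at the transition state of the bromo member, 0.57. How far have they come? The two forming bonds have made 27% of their change in bond order on average at the transition state of the methoxy member, and the two forming bonds have made 32% of their change in bond order on average at the transition state of the bromo member. Where does that place the saddle point on the path? The transition state is early in both members.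

Where does the step end? In the calculation, the reaction energy in electronic energy between the separate, relaxed molecules of the two sides at ωB97M-V/def2-TZVP//B3LYP-D3(BJ)/def2-SVP in the gas phase for the bromo member, -44.8 kcal/mol, is lower than that for the methoxy member, -43.2 kcal/mol. For a second look at the barriers, the barrier in electronic energy above the separated molecules at B3LYP-D3(BJ)/def2-SVP in the gas phase for the methoxy member, 9.2 kcal/mol, is lower than that for the bromo member, 12.1 kcal/mol.

What about the charges on the ring carbons? At C3 and C6 you can be brief: the two members are about the same in the charge on C3 and the charge on C6, all at the transition state. Your eye then goes to C1 and C4. The charge on C1 at the transition state of the bromo member, -0.04 e, is more positive than that at the transition state of the methoxy member, -0.08 e, and the charge on C4 at the transition state of the bromo member, -0.25 e, is more positive than that at the transition state of the methoxy member, -0.29 e. Does the charge on C4 go along with the barrier here?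

In this pair the lower barrier in electronic energy above the separated molecules at ωB97M-V/def2-TZVP//B3LYP-D3(BJ)/def2-SVP in the gas phase goes with the more negative charge on C4 at the transition state.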